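`COC(OC)[C:4](=[CH2:2])[CH2:5][S:8][C:6]#[N:3]`

Start with the drawing. C4 bears the dimethyl acetal group and stands between two carbons: C2, the methylene end of the alkene, and C5, the methylene that holds S8. S8 in turn carries the cyano group, with C6 triple-bonded to N3. The step as drawn: `COC(OC)[C:4](=[CH2:2])[CH2:5][S:8][C:6]#[N:3]>>COC(OC)[C:4]([CH2:2][N:3]=[C:6]=[S:8])=[CH2:5]`

The step drawn here, read from left to right, is a [3,3]-sigmatropic rearrangement of an allylic cyanate or thiocyanate to an isocyanate or isothiocyanate.

Reading the two sides against each other, N3-C2 forms and S8-C5 breaks. C4-C2 drops to a single bond and C5-C4 rises to a double bond. C6-S8 rises to a double bond as well, and C6-N3 drops from a triple to a double bond. The reacting atoms form a ring of six atoms at the transition state.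

The forecaster pictured a cyclic transition state with no charged intermediate. It reasoned that the long and weak bond from sulfur to the allylic carbon should make the breaking easy. The forecaster judged the acetal group on C4 nearly neutral electronically, and it expected only a slight rise in the transition-state energy from that group. The forecaster expected the isothiocyanate to be the more stable isomer. It reasoned that the new bond to nitrogen at C2 should be stronger than the carbon-sulfur bond lost at C5. The alkene should keep its substitution across the step, so alkene stability should hardly change. The reaction should release energy on balance.

Now the barrier itself. The level is ωB97M-V/def2-TZVP//B3LYP-D3(BJ)/def2-SVP in the gas phase and the energies are given in electronic energy, unless something else is named; a barrier is counted from the reactant at its lowest located minimum. The calculation gives a barrier in electronic energy above the reactant at its lowest located minimum at ωB97M-V/def2-TZVP//B3LYP-D3(BJ)/def2-SVP in the gas phase that comes to 26.9 kcal/mol. The blind forecast of 25.0 kcal/mol for the barrier in electronic energy above the reactant at its lowest located minimum at ωB97M-V/def2-TZVP//B3LYP-D3(BJ)/def2-SVP in the gas phase lies 1.9 kcal/mol under the calculated value and counts as a hit.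

Now the kinds of energy, starting from that bare electronic number. The next kind along is a barrier in electronic energy with zero-point energy above the reactant at its lowest located minimum at ωB97M-V/def2-TZVP//B3LYP-D3(BJ)/def2-SVP in the gas phase that comes to 26.4 kcal/mol. Enthalpy comes as a barrier in enthalpy above the reactant at its lowest located minimum at ωB97M-V/def2-TZVP//B3LYP-D3(BJ)/def2-SVP in the gas phase that comes to 25.9 kcal/mol. The free energy stands at a barrier in free energy (harmonic, 1 atm) above the reactant at its lowest located minimum at ωB97M-V/def2-TZVP//B3LYP-D3(BJ)/def2-SVP in the gas phase that comes to 27.5 kcal/mol. Treating the low modes differently leaves a barrier in free energy (low modes after Grimme, 1 atm) above the reactant at its lowest located minimum at ωB97M-V/def2-TZVP//B3LYP-D3(BJ)/def2-SVP in the gas phase that comes to 27.1 kcal/mol.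

The standard state of a free energy names the reference at which each species is taken: a fixed gas pressure, or a fixed concentration for dissolved species. The harmonic treatment on the molar reference yields a barrier in free energy (harmonic, 1 M) above the reactant at its lowest located minimum at ωB97M-V/def2-TZVP//B3LYP-D3(BJ)/def2-SVP in the gas phase that comes to 27.5 kcal/mol. The Grimme treatment on that reference yields a barrier in free energy (low modes after Grimme, 1 M) above the reactant at its lowest located minimum at ωB97M-V/def2-TZVP//B3LYP-D3(BJ)/def2-SVP in the gas phase that comes to 27.1 kcal/mol.

As for the starting point of the count, the path itself offers a barrier in electronic energy above the minimum at the reactant end of the path at ωB97M-V/def2-TZVP//B3LYP-D3(BJ)/def2-SVP in the gas phase that comes to 26.9 kcal/mol.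

Last, where the step leads. The path ends with a reaction energy in electronic energy between the minima at the two ends of the path at ωB97M-V/def2-TZVP//B3LYP-D3(BJ)/def2-SVP in the gas phase that comes to -3.6 kcal/mol. The relaxed molecules show a reaction energy in electronic energy between the separate, relaxed molecules of the two sides at ωB97M-V/def2-TZVP//B3LYP-D3(BJ)/def2-SVP in the gas phase that comes to -3.6 kcal/mol. The geometry level shows a reaction energy in electronic energy between the minima at the two ends of the path at B3LYP-D3(BJ)/def2-SVP in the gas phase that comes to -11.8 kcal/mol. The blind forecast of -6.0 kcal/mol for the reaction energy in electronic energy between the separate, relaxed molecules of the two sides at ωB97M-V/def2-TZVP//B3LYP-D3(BJ)/def2-SVP in the gas phase lies 2.4 kcal/mol under the calculated value.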